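`CCOC(=O)c1sc(-c2ccncc2)nc1[N:3]1[CH2:1][CH2:2][CH:6]([NH:5]Cc2ccc(Cl)c(Cl)c2)[CH2:4][CH2:7]1`

The thiazole ring, with its ethyl ester and its pyridine ring, stays the same on both sides of this step, and the dichlorobenzyl group stays on N5. We put the molecule on the board: `CCOC(=O)c1sc(-c2ccncc2)nc1[N:3]1[CH2:1][CH2:2][CH:6]([NH:5]Cc2ccc(Cl)c(Cl)c2)[CH2:4][CH2:7]1`. No bond forms or breaks: this is a piperidine ring leaving its chair.

We trace the moving part along C4-C7-N3-C1-C2-C6, and the ring closes through the bond from C6 back to C4. C1, C2, C4 and C7 are methylene carbons, and they carry no groups. N3 is the ring nitrogen, and it is bonded directly to a thiazole carbon. That carbon sits between the thiazole nitrogen and the carbon holding the ester. Across the ring, C6 carries N5, which holds a hydrogen and a methylene leading to the dichlorophenyl ring.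

The drawing leaves us with questions. Which way does N5 point from C6 as we start? Where does the ring go from there? What happens around N3, the atom tying the ring to the thiazole? How deep is the pucker along the way? And what does the step cost in energy?

We take the shapes first. The chair is the one in which N5 on C6 is axial. From the chair the ring goes over to a boat-like form. The opposite chair lies beyond this step and was left out. The total of the bond angles around N3 reads 359° at the saddle point, against about 350° in the chair and about 355° in the boat-like form. The ring's puckering amplitude reads 0.60 Å at the saddle point, against 0.56 Å in the chair and 0.75 Å in the boat-like form.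

Now we turn to the energies. Gas phase and electronic energy hold throughout, and the start of the turn is the zero. No DFT was run here: OrbMol v2 is a neural network potential fitted to ωB97M-V/def2-TZVPD data; only one starting conformer was followed. The step carries a 6.3 kcal/mol barrier and a barrier of 2.7 kcal/mol for the way back. Counted from the start, the final form is 3.6 kcal/mol higher.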